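What can be said about this barrier before anything is computed for this molecule itself? Notes to self, starting from the drawings alone.

Two molecules go in: `N[C:8](O)=[O:3]` and `[H]/[N:7]=[C:1](/C)N`. One comes out: `C[C:1]1(N)[O:3][C:8](N)(O)[NH:7]1`. In the acid partner, C8 carries an amino group, a hydroxyl group and the doubly bonded O3. In the amidine partner, C1 carries a methyl group, an amino group and the doubly bonded N7, which has one hydrogen. The product is a four-membered ring running C1, O3, C8, N7 and back to C1. So two new bonds are needed: N7-C8 forms, and C1-O3 forms. In the drawings C8-O3 drops to a single bond, and C1-N7 drops to a single bond. No hydrogen moves; N7 keeps its hydrogen in the product. At the saddle point the reacting atoms form a ring of four atoms, the two double bonds lying across one another.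

How high is the climb for this pair? A word on conventions: what follows is electronic energy at ωB97M-V/def2-TZVP on geometries from B3LYP-D3(BJ)/def2-SVP in the gas phase wherever nothing else is named, with each barrier counted from the complex of the two partners. For this reaction the result is a 49.3 kcal/mol barrier in electronic energy above the complex of the two partners at ωB97M-V/def2-TZVP//B3LYP-D3(BJ)/def2-SVP in the gas phase. Where does the ring end up against the starting complex? The path ends with a reaction energy of 31.5 kcal/mol in electronic energy between the minima at the two ends of the path at ωB97M-V/def2-TZVP//B3LYP-D3(BJ)/def2-SVP in the gas phase.

Now step back to the opening question. The tool is a card of related reactions.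

What makes these reactions one class: N7-C8 and C1-O3 form, and C8-O3 and C1-N7 change their bond order; two reactant molecules; the RGD1 data set, computed anew at B3LYP-D3(BJ)/def2-SVP. Nothing else is shared by rule. The numbers of the class are counted over the 34 reactions of this class from the RGD1 data set that we have computed anew, each with a path of our own that joins its two ends.

The anchor is a median barrier of the class of 41.6 kcal/mol in electronic energy above the complex of the two partners. Toward the top of the spread stands a 90th-percentile barrier of the class of 57.0 kcal/mol. The energy change across the class has a median reaction energy of the class of 15.1 kcal/mol in electronic energy.

What does the card say for my pair when my pair is taken out of the count? Here the class card's estimate of 41.2 kcal/mol for the barrier in electronic energy above the complex of the two partners at ωB97M-V/def2-TZVP//B3LYP-D3(BJ)/def2-SVP in the gas phase, made without this reaction, came out 8.1 kcal/mol too low. How good is this kind of estimate across the card? The count gives a mean absolute error of 10.0 kcal/mol for the card's own estimate of the barrier in electronic energy (the median of the other members), each member left out in turn.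

Lengths. How wide is the spread of the forming bonds at the saddle points? For the nitrogen-carbon bond the card has a 10th-percentile N7-C8 length of 1.54 Å at the transition states of the class and a 90th-percentile N7-C8 length of 2.22 Å. For the carbon-oxygen bond it has a 90th-percentile C1-O3 length of 2.16 Å. My own optimised saddle point shows lengths of 1.54 Å for N7-C8 and 2.12 Å for C1-O3 at the transition state. Against these, the class card's estimate of 1.98 Å for N7-C8 at the transition state, made without this reaction, came out 0.44 Å too long. For the other bond, the class card's estimate of 1.82 Å for C1-O3 at the transition state, made without this reaction, came out 0.30 Å too short. Which of the two new bonds has come further? For the wording: by bond order is meant the Wiberg bond order in the IAO basis, at B3LYP-D3(BJ)/def2-SVP. By that yardstick, at the transition state, N7-C8 is further along than C1-O3. As for the place on the path, the saddle point is central.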